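Left side: `COC[C:4]1=[C:5](C)[CH2:2][S:9](=O)(=O)[CH2:8]1` has a methoxymethyl group on C4 and a methyl group on C5, the two carbons of its ring double bond. The methylene carbon C8 is bonded to C4, the methylene carbon C2 is bonded to C5, and both are bonded to S9, which carries two oxo oxygens. The whole reaction as drawn: `COC[C:4]1=[C:5](C)[CH2:2][S:9](=O)(=O)[CH2:8]1>>COC[C:4]([C:5](C)=[CH2:2])=[CH2:8].O=[S:9]=O`. As drawn, from left to right, this step is a cheletropic loss of sulfur dioxide from a 3-sulfolene to a diene.

The ring has five atoms: C4, C5, C2, S9 and C8. S9 is its one heteroatom, with C2, C8 and the two oxygens as its neighbours. The methoxymethyl group is attached to C4 through its own methylene carbon, so its ether oxygen stands one carbon away from the ring. C2 and C8 each carry two hydrogens and no other substituent. C4 and C5 bear different groups, so C2 and C8 are distinct atoms, even though each is a methylene bonded to sulfur.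

Now the changes. C2-S9 breaks, and C8-S9 breaks: two bonds break, and these are the two links from sulfur to the ring carbons. C2-C5 rises to a double bond, C4-C8 rises to a double bond, and C5-C4 drops to a single bond. The four carbons C2, C5, C4 and C8 stay connected in that sequence. The methyl group, the methoxymethyl group and the two sulfur-oxygen links are untouched.

New in the diene `[CH2:2]=[C:5](C)[C:4](=[CH2:8])COC`: an open chain where the ring stood, with C2 and C8 now methylene ends that bear two hydrogens and no sulfur. S9 departs with both its oxygens as `O=S=O`.

Both barriers count from the reactant at its lowest located minimum, at B3LYP-D3(BJ)/def2-SVP, with geometries and harmonic frequencies of that level, as an ideal gas at 298.15 K and 1 atm; in this class one molecule passes through the saddle point. The Gibbs free energy of activation is the electronic barrier plus the changes in zero-point energy and thermal enthalpy, plus the entropy term, which is minus the temperature times the change in entropy. The barrier goes from 21.9 kcal/mol in electronic energy to 18.9 kcal/mol in free energy: by -3.0 kcal/mol. One molecule keeps its translation and nearly all its rotation: the entropy term alone comes to -1.3 kcal/mol. Four in five of 488 counted reactions of the class show a correction from -3.3 kcal/mol to -1.8 kcal/mol, median -2.6 kcal/mol; here it lies inside that range. A margin of 0.8 kcal/mol around the electronic barrier less 2.6 kcal/mol took in at least four in five of these reactions: keep it for a further reaction. Here: 19.3 kcal/mol with the median correction, 18.9 kcal/mol by the calculation: 0.4 kcal/mol apart, inside the margin. B3LYP-D3(BJ)/def2-SVP puts this step's electronic barrier too low: on the same geometries ωB97M-V/def2-TZVP gives 36.1 kcal/mol.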